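Look at the two alkenes as drawn, `[CH2:9]=[CH:5]OC` and `[CH2:9]=[CH:5]C(=O)OC`. In each, C9 is a bare methylene end and C5 carries the one group that differs: a methoxy group in the methoxy member, attached through its oxygen, and in the methoxycarbonyl member an ester group, attached through its carbonyl carbon. Both alkenes meet the same partner, `C/[N:3]=[N+:2](/C)[O-:6]`, with N3 at one end and the negatively charged O6 at the other. What forms? N3-C5 forms and O6-C9 forms, and you can see that the change sits directly on a reacting atom, C5. The product in each case holds a five-membered ring of two nitrogens, one oxygen and two carbons.

What would you expect from these structures before any calculation? The forecaster reasoned that O6 would be the nucleophilic end of the dipole and N3 the electrophilic end. It expected the ester group to pull electron density toward itself and leave C9 electron-poor, and it judged that attack by O6 would then be a matched one. With the methoxy group, C9 should be the electron-rich carbon, and both partial bonds should be mismatched. The forecaster concluded that the methoxycarbonyl member would have the lower barrier. It judged how wide the gap would be.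

The level is ωB97M-V/def2-TZVP//B3LYP-D3(BJ)/def2-SVP in the gas phase and the energies are given in electronic energy, unless something else is named; a barrier is counted from the separated molecules. On the direction of the effect, the blind forecast that the methoxycarbonyl member would have the lower barrier holds: the barrier in electronic energy above the separated molecules at ωB97M-V/def2-TZVP//B3LYP-D3(BJ)/def2-SVP in the gas phase for the methoxycarbonyl member, 23.6 kcal/mol, is lower than that for the methoxy member, 30.3 kcal/mol. The blind forecast of 3.0 kcal/mol for the gap by which the methoxycarbonyl member would lie below the other, both barriers taken in electronic energy above the separated molecules at ωB97M-V/def2-TZVP//B3LYP-D3(BJ)/def2-SVP in the gas phase, came out 3.7 kcal/mol too small. Across the pair, the barrier in electronic energy above the separated molecules at ωB97M-V/def2-TZVP//B3LYP-D3(BJ)/def2-SVP in the gas phase of the methoxycarbonyl member lies 6.7 kcal/mol below that of the methoxy member.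

Now step inside the transition states, where the reacting atoms form a ring of five atoms, endo in both members. Which bond do you ask about? The group you changed stands on C5. The bond to look at is N3-C5. How long is it there? N3-C5 at the transition state of the methoxycarbonyl member, 2.14 Å, is longer than that bond at the transition state of the methoxy member, 2.06 Å. How far has it come? By bond order is meant the Wiberg bond order in the IAO basis, at B3LYP-D3(BJ)/def2-SVP. On that measure, the share of its change in bond order that N3-C5 has made at the transition state of the methoxy member, 44%, and that at the transition state of the methoxycarbonyl member, 41%, are about the same. Then you turn to the other end of the alkene, the methylene carbon C9, and the bond O6-C9. O6-C9 at the transition state of the methoxy member, 1.98 Å, is longer than that bond at the transition state of the methoxycarbonyl member, 1.82 Å. Its share of the change in bond order comes next: the share of its change in bond order that O6-C9 has made at the transition state of the methoxy member, 47%, is smaller than that at the transition state of the methoxycarbonyl member, 57%. What about the balance of the two bonds in the methoxy member? At the transition state of the methoxy member, O6-C9 and N3-C5 are about equally far along. Where does the saddle point stand along the path? The transition state is central in both members. And where does the step end? The reaction energy in electronic energy between the separate, relaxed molecules of the two sides at ωB97M-V/def2-TZVP//B3LYP-D3(BJ)/def2-SVP in the gas phase for the methoxycarbonyl member, -14.6 kcal/mol, is higher than that for the methoxy member, -17.5 kcal/mol.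

Does the O6-C9 distance at the transition state go along with the barrier in this pair?

In this pair the lower barrier in electronic energy above the separated molecules at ωB97M-V/def2-TZVP//B3LYP-D3(BJ)/def2-SVP in the gas phase goes with the shorter O6-C9 distance at the transition state.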